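Read from the drawing, the step `C[C:5](=[O:7])/[C:8](O)=[CH:9]/N>>C[C:5]1=[C:8](O)[C@@H:9](N)[O:7]1` starts from an open chain with a methyl group on the carbonyl carbon C5, a hydroxyl group on C8 and an amino group on C9.

A carbon-oxygen bond forms, a carbon-carbon single bond becomes a double bond, a carbon-carbon double bond becomes a single bond and a carbon-oxygen double bond becomes a single bond: this step and the other members of its class, steps that start from one molecule, taken from a public data set and computed anew, share this pattern of bonds. In the steps of one class the same bonds change and the same ones share an atom; the members have at most 9 non-hydrogen atoms.

The reactant is a single molecule in which a carbonyl group and a carbon-carbon double bond are joined through the single bond between C5 and C8. C5 is doubly bonded to O7, and C8 is doubly bonded to C9, which also bears one hydrogen. O7 and C9 have no bond to each other in the reactant, and they stand at the two ends of the chain O7, C5, C8, C9. The new bond C9-O7 forms between those two ends. C8-C9 drops to a single bond, C8-C5 rises to a double bond, and C5-O7 drops to a single bond. The product `C[C:5]1=[C:8](O)[C@@H:9](N)[O:7]1` is a four-membered ring of C5, C8, C9 and O7, with its carbon-carbon double bond between C5 and C8. O7 is now the ring oxygen, bonded to C5 and C9, and C9 is a saturated ring carbon and a stereocentre that bears the hydrogen and the amino group.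

Electronic energies in the gas phase, barriers from the minimum at the reactant end of the path; both levels on geometries from B3LYP-D3(BJ)/def2-SVP. Between B3LYP/def2-SVP and B3LYP-D3(BJ)/def2-SVP this step's barrier moves by +0.4 kcal/mol: from 41.6 kcal/mol to 42.0 kcal/mol. For that change the class's median is +0.3 kcal/mol over 123 steps computed alike; eight of ten lie between -0.2 kcal/mol and +0.7 kcal/mol; this step lies inside that span. A small median move, +0.3 kcal/mol: the allowance is what to mind; take the barrier at B3LYP/def2-SVP of a next step computed alike and add the median of its class; the barrier at B3LYP-D3(BJ)/def2-SVP should lie within 0.5 kcal/mol of that: eight of ten or more of the counted steps lay inside. Left as it stands, this step's 41.6 kcal/mol at B3LYP/def2-SVP lies 0.4 kcal/mol from its barrier at B3LYP-D3(BJ)/def2-SVP; with the median added the sum reads 41.9 kcal/mol and misses by 0.1 kcal/mol: within the allowance. This step belongs to the 123 steps counted.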